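`Br/[CH:1]=[CH:6]/[CH:3]=[CH2:5].COC(=O)[CH:4]=[CH2:9]`

Let us begin with the ring of six atoms in which the bonds change: C1, C6, C3 and C5 come from the diene `[CH2:5]=[CH:3]/[CH:6]=[CH:1]/Br`, and C4 and C9 come from the other partner. Two bonds form, C5-C9 and C1-C4. C3-C6 rises to a double bond, while C5-C3, C6-C1 and C9-C4 each drop to a single bond. We can read all of this straight off the drawing.

Now for the substituents. Bromine sits on C1. C5 and C9 are both methylene ends, and C5-C9 joins them. C1-C4 joins the two carbons that carry something. We vary the group on C4: methoxycarbonyl in `[CH2:9]=[CH:4]C(=O)OC`, dimethylcarbamoyl in `C=CC(=O)N(C)C`. The two reactions differ in nothing else. Our change therefore sits directly on an atom that gains a bond.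

That leaves us with some open questions on the board. What does this change do to the barrier? How long is each new bond at the transition state of each member? Which of the two has come further? And where does each step end?

A word on our energies: unless something else is named, an energy here is an electronic energy at ωB97M-V/def2-TZVP on geometries from B3LYP-D3(BJ)/def2-SVP in the gas phase, and a barrier is counted from the separated molecules. The members are compared by their endo transition states, and the exo ones are left out. For the effect of the group itself, the calculation tells us that going from the methoxycarbonyl member to the dimethylcarbamoyl member lowers the barrier in electronic energy above the separated molecules at ωB97M-V/def2-TZVP//B3LYP-D3(BJ)/def2-SVP in the gas phase by 1.3 kcal/mol, from 16.7 kcal/mol to 15.4 kcal/mol.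

Let us look at the two transition states in turn, and fix one convention for them: bond orders are Wiberg bond orders in the IAO basis, at B3LYP-D3(BJ)/def2-SVP. The bond to ask about now is C1-C4, which closes on the carbon carrying the group, and we hold it up against C5-C9. In the optimised structure, C5-C9 at the transition state of the methoxycarbonyl member, 2.06 Å, is shorter than C1-C4, 2.49 Å, and C5-C9 is further along than C1-C4 at the transition state of the methoxycarbonyl member.

We ask the same of the dimethylcarbamoyl member, where C1-C4 at the transition state of the dimethylcarbamoyl member, 2.47 Å, is longer than C5-C9, 2.06 Å, and at the transition state of the dimethylcarbamoyl member, C1-C4 is less advanced than C5-C9.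

Side by side, the two members are about the same in the C5-C9 distance, the C1-C4 distance, the share of its change in bond order that C5-C9 has made and the share of its change in bond order that C1-C4 has made, all at the transition state. Where on the path do these two structures stand? In the calculation, the transition state is early in both members.

Now we follow each step down to its product, the brominated six-membered ring: the reaction energy in electronic energy between the separate, relaxed molecules of the two sides at ωB97M-V/def2-TZVP//B3LYP-D3(BJ)/def2-SVP in the gas phase for the methoxycarbonyl member, -49.0 kcal/mol, and that for the dimethylcarbamoyl member, -48.7 kcal/mol, are about the same.

Finally, we write the barriers from the geometry calculations next to the ones we began with: the barrier in electronic energy above the separated molecules at B3LYP-D3(BJ)/def2-SVP in the gas phase for the methoxycarbonyl member, 9.2 kcal/mol, is higher than that for the dimethylcarbamoyl member, 7.9 kcal/mol.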